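`C[C@H:8]1[CH:6]=[C:5](C=O)[CH2:7][C:4]1=[O:1]>>C/[CH:8]=[CH:6]/[C:5](C=O)=[CH2:7].[C-:4]#[O+:1]`

`C[C@H:8]1[CH:6]=[C:5](C2CCC2)[CH2:7][C:4]1=[O:1]>>C/[CH:8]=[CH:6]/[C:5](C1CCC1)=[CH2:7].[C-:4]#[O+:1]`

As drawn, from left to right, either reaction is a cheletropic loss of carbon monoxide from a cyclic ketone to a diene.

The single change between the two structures is the group on C5: a formyl group in the formyl member, a cyclobutyl ring in the cyclobutyl member. Everything else in the two drawings is the same. Each starting material is a five-membered cyclic ketone with one carbon-carbon double bond in the ring and a methyl group on a ring carbon next to the carbonyl. Going round the ring, C4 carries the carbonyl oxygen O1 and is bonded to C8, which bears the methyl group, and to the methylene carbon C7. C8 is bonded to C6, C6 is double-bonded to C5, and C5 is bonded to C7. In both members, C8-C4 and C7-C4 break, and C4 leaves with O1 as carbon monoxide. C8-C6 rises to a double bond, C5-C7 rises to a double bond, C4-O1 rises to a triple bond, and C6-C5 drops to a single bond. C5 has no bond that breaks or forms; it sits next to C7, which is one end of a breaking bond. The products are carbon monoxide and a diene, with C7 as a methylene end, the changed group on C5 and the methyl group on C8.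

The barriers are told at B3LYP-D3(BJ)/def2-SVP, in the gas phase, all of them; one set of geometries, from B3LYP-D3(BJ)/def2-SVP, serves both kinds of energy, and the harmonic frequencies come from there too; either member's barrier starts from the reactant at its lowest located minimum; a gap is called only where it is larger than 1.0 kcal/mol; the free energies are for 298.15 K, each molecule taken as an ideal gas at 1 atm.

The barriers in electronic energy are 49.6 kcal/mol for the formyl member and 52.5 kcal/mol for the cyclobutyl member: the formyl member has the lower one, by 2.9 kcal/mol.

For the formyl member the barrier in free energy is 46.1 kcal/mol, for the cyclobutyl member it is 49.2 kcal/mol; the gap is 3.1 kcal/mol, and the lower barrier is the formyl member's.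

The formyl member's barrier moves by -3.5 kcal/mol from electronic energy to free energy, the cyclobutyl member's by -3.3 kcal/mol; the gap between the two, counted as the cyclobutyl member's barrier less the formyl member's, changes from +2.9 kcal/mol to +3.1 kcal/mol, by 0.2 kcal/mol.

Among 320 counted pairs that 264 reactions of the class form, by size, the median move is 3.0 kcal/mol for a barrier and 0.3 kcal/mol for a gap, and eight gaps of ten move by 0.8 kcal/mol or less; among the 131 pairs with a called gap in electronic energy the order is the same in free energy for 111, the other way round for none and too close to call for 20; this pair is one of those counted.

As for a further pair of this class, what the gap is in electronic energy serves as the estimate in free energy, and 0.8 kcal/mol is what eight of ten keep within; a single barrier is another matter: its median move, 3.0 kcal/mol, is at least twice the gap's, 0.3 kcal/mol; the 0.8 kcal/mol comes from the spread of the gaps' moves and holds nothing of the error of the harmonic treatment.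

Worked on this pair: a move of 0.2 kcal/mol, within the 0.8 kcal/mol that eight of ten keep; and the order stands: the lower barrier is the formyl member's in electronic energy and in free energy.

How often such an estimate holds was counted on some computed cases of the class; for further cases it may hold less often.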